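`C=C[C:9](C(=O)OC)=[N+:5]=[N-:2].c1coc([C:3]#[CH:4])c1`

The diazo carbon C9 of `C=C[C:9](=[N+:5]=[N-:2])C(=O)OC` carries a vinyl group and a methyl ester group, and N5 joins it to the terminal nitrogen N2. The alkyne `[CH:4]#[C:3]c1ccco1` has a hydrogen on its terminal carbon C4 and a furan ring on its internal carbon C3. The step as drawn is `C=C[C:9](C(=O)OC)=[N+:5]=[N-:2].c1coc([C:3]#[CH:4])c1>>C=C[C@@:9]1(C(=O)OC)[N:5]=[N:2][C:3](c2ccco2)=[CH:4]1`. As drawn, from left to right, this step is a 1,3-dipolar cycloaddition of a diazo compound to an alkyne. Two bonds form, C9-C4 and N2-C3, and they close a five-membered ring. C9-N5 drops to a single bond, and C3-C4 drops from a triple to a double bond.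

The forecaster reasoned that the ester and vinyl groups would lower the frontier orbitals of the dipole. It reasoned that the furan ring would raise the donor orbital of the alkyne. Such a match was expected to be reasonable but not strong. The forecaster judged alkynes to be stiffer and poorer partners than alkenes. The forecaster thought that turning C9 into a quaternary centre would cost the conjugation of its vinyl and ester groups with the diazo unit. The forecaster inferred a barrier height from these points. For the reaction energy, the forecaster reasoned that turning two pi bonds into two sigma bonds in a new ring would be the main term. The saturated ring carbon should leave the product short of the stabilisation of a true pyrazole. The diazo group was thought to give up its own stabilisation. The release of energy should therefore be moderate rather than large.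

For what follows, unless something else is named, barriers are counted from the separated molecules and given in electronic energy, in the gas phase, at ωB97M-V/def2-TZVP//B3LYP-D3(BJ)/def2-SVP. The calculation gives a barrier that comes to 17.9 kcal/mol above the separated molecules, in electronic energy at ωB97M-V/def2-TZVP//B3LYP-D3(BJ)/def2-SVP in the gas phase. For this height, the blind forecast of 18.0 kcal/mol for the barrier in electronic energy above the separated molecules at ωB97M-V/def2-TZVP//B3LYP-D3(BJ)/def2-SVP in the gas phase lies 0.1 kcal/mol over the calculated value and counts as a hit. The first correction yields a barrier that comes to 18.6 kcal/mol above the separated molecules, in electronic energy with zero-point energy at ωB97M-V/def2-TZVP//B3LYP-D3(BJ)/def2-SVP in the gas phase. The next kind of energy brings a barrier that comes to 18.3 kcal/mol above the separated molecules, in enthalpy at ωB97M-V/def2-TZVP//B3LYP-D3(BJ)/def2-SVP in the gas phase. The step to free energy brings a barrier that comes to 31.0 kcal/mol above the separated molecules, in free energy (harmonic, 1 atm) at ωB97M-V/def2-TZVP//B3LYP-D3(BJ)/def2-SVP in the gas phase.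

The treatment of low modes after Grimme places the entropy of each vibration between that of a harmonic oscillator and that of a free rotor, closer to the rotor the softer the vibration, and leaves zero-point energy and enthalpy harmonic. That treatment gives a barrier that comes to 32.3 kcal/mol above the separated molecules, in free energy (low modes after Grimme, 1 atm) at ωB97M-V/def2-TZVP//B3LYP-D3(BJ)/def2-SVP in the gas phase. The change of standard state gives a barrier that comes to 29.2 kcal/mol above the separated molecules, in free energy (harmonic, 1 M) at ωB97M-V/def2-TZVP//B3LYP-D3(BJ)/def2-SVP in the gas phase. The same change on the Grimme treatment gives a barrier that comes to 30.4 kcal/mol above the separated molecules, in free energy (low modes after Grimme, 1 M) at ωB97M-V/def2-TZVP//B3LYP-D3(BJ)/def2-SVP in the gas phase.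

The step leads to `C=C[C@]1(C(=O)OC)C=C(c2ccco2)N=N1`. The path ends in a reaction energy that comes to -33.5 kcal/mol between the minima at the two ends of the path, in electronic energy at B3LYP-D3(BJ)/def2-SVP in the gas phase. It also shows a reaction energy that comes to -39.7 kcal/mol between the minima at the two ends of the path, in electronic energy at ωB97M-V/def2-TZVP//B3LYP-D3(BJ)/def2-SVP in the gas phase. The two sides also carry a reaction energy that comes to -45.0 kcal/mol between the separate, relaxed molecules of the two sides, in electronic energy at ωB97M-V/def2-TZVP//B3LYP-D3(BJ)/def2-SVP in the gas phase. The blind forecast of -33.0 kcal/mol for the reaction energy in electronic energy between the separate, relaxed molecules of the two sides at ωB97M-V/def2-TZVP//B3LYP-D3(BJ)/def2-SVP in the gas phase lies 12.0 kcal/mol over the calculated value.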